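`CCC(=O)/[CH:2]=[CH:9]/[CH2:3][N+:6](C)(C)[O-:8]>>CCC(=O)[C@H:2]([CH:9]=[CH2:3])[O:8][N:6](C)C`

`C[N+:6](C)([O-:8])[CH2:3]/[CH:9]=[CH:2]/c1ccc(C#N)cc1>>C[N:6](C)[O:8][C@@H:2](c1ccc(C#N)cc1)[CH:9]=[CH2:3]`

As drawn, from left to right, either reaction is a [2,3]-Meisenheimer rearrangement of an allylic amine oxide.

One group separates the two structures: the propanoyl member has a propanoyl group on C2, and the 4-cyanophenyl member has a 4-cyanophenyl group there. The rest of the two starting molecules is drawn alike. Each has a three-carbon chain of C2, C9 and C3, with a double bond between C2 and C9. C3 is attached to a positively charged nitrogen, N6, which also carries two methyl groups and a negatively charged oxygen, O8.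

In the propanoyl member, C2 is attached to a ketone carbonyl carbon, and that carbon carries an ethyl group. In the 4-cyanophenyl member, C2 is attached to a benzene ring, and a cyano group stands on the ring carbon opposite that point of attachment.

The same bonds change in both reactions. C2-O8 forms and C3-N6 breaks. C2-C9 drops to a single bond and C9-C3 rises to a double bond. The changed group sits directly on C2, one end of the new bond to O8, and C9 lies between C2 and C3.

Each product is a neutral molecule in which C2 carries a hydrogen, the changed group, O8 and a vinyl group built from C9 and C3. O8 stays bound to N6, which keeps its two methyl groups.

The kind of energy and the level stay the same throughout: electronic energy, at B3LYP-D3(BJ)/def2-SVP; both media use one set of geometries, optimised in the gas phase; a gap is called only where it is larger than 1.0 kcal/mol; a barrier means, for both members, the height above the reactant at its lowest located minimum.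

For the propanoyl member the barrier in the gas phase is 7.9 kcal/mol, for the 4-cyanophenyl member it is 9.7 kcal/mol; between the two lies a gap of 1.8 kcal/mol, the propanoyl member being the lower.

In a conductor-like polarizable continuum model of toluene the barrier is 10.3 kcal/mol for the propanoyl member and 12.7 kcal/mol for the 4-cyanophenyl member, a gap of 2.4 kcal/mol with the propanoyl member as the lower.

The change from the gas phase to the conductor-like model of toluene moves the propanoyl member's barrier by +2.4 kcal/mol and the 4-cyanophenyl member's by +3.0 kcal/mol: the gap (the 4-cyanophenyl member's barrier less the propanoyl member's) goes from +1.8 kcal/mol to +2.4 kcal/mol and so moves by 0.6 kcal/mol.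

Across 40 counted pairs of 31 reactions in this class, 2.5 kcal/mol is the median size of a barrier's move and 0.5 kcal/mol that of a gap's; eight of ten gaps move by 0.7 kcal/mol or less; where the gap is called in the gas phase, in 19 pairs, the order holds in the conductor-like model of toluene in 18, turns in none and is too close to call in 1; this pair is one of those counted.

Where a further pair of the class comes in, the gap in the conductor-like model of toluene is estimated as the gap in the gas phase, plus or minus 0.7 kcal/mol in eight cases of ten; a barrier by itself moves by 2.5 kcal/mol in the median, at least twice as far as a gap (0.5 kcal/mol); these numbers are on the change of medium alone, not on how true the continuum model is.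

This pair's own move of the gap, 0.6 kcal/mol, lies within the 0.7 kcal/mol that covers eight cases of ten; the pair's order holds: the propanoyl member has the lower barrier in the gas phase and in the conductor-like model of toluene.

How often such an estimate holds was counted on some computed cases of the class; for further cases it may hold less often.

Outside that comparison, on the same geometries, the more reliable ωB97M-V/def2-TZVP gives gas-phase barriers of 19.6 kcal/mol for the propanoyl member and 21.9 kcal/mol for the 4-cyanophenyl member.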